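`CC[CH:2]=[N+:1]=[N-:3].c1cc(C[C:6]#[CH:5])co1`

Five atoms make up the ring in which the bonds change at the saddle point of this step: C2, N1, N3, C6 and C5. The step as drawn is `CC[CH:2]=[N+:1]=[N-:3].c1cc(C[C:6]#[CH:5])co1>>CC[C@H:2]1[N:1]=[N:3][C:6](Cc2ccoc2)=[CH:5]1`. As drawn, from left to right, this step is a 1,3-dipolar cycloaddition of a diazo compound to an alkyne.

Which atom carries what? In the diazo compound `CC[CH:2]=[N+:1]=[N-:3]`, C2 bears the ethyl group and one hydrogen and is joined to N1, and N1 is joined to the terminal nitrogen N3. In the alkyne `[CH:5]#[C:6]Cc1ccoc1`, C5 is the terminal carbon with its hydrogen, and C6 bears the methylene group that leads to the furan ring.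

Which bonds must change? Two bonds form: C2-C5 and N3-C6. They close the ring of the product `CC[C@@H:2]1[CH:5]=[C:6](Cc2ccoc2)[N:3]=[N:1]1`. C2-N1, a double bond in the diazo compound, drops to a single bond. C5-C6, triple in the alkyne, is a double bond in the product.

Where do the structures come from? The saddle point and the minima on both sides were optimised at B3LYP-D3(BJ)/def2-SVP, and every other level is a single point on those geometries. Three questions stay open. What barrier does each level give on these structures? What reaction energy does each give? And how far does each barrier stand from the one at the geometry's own level?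

The barriers come first. Here the level is B3LYP-D3(BJ)/def2-SVP in the gas phase, energies are told in electronic energy and a barrier is measured from the separated molecules, save where something else is named. The saddle point of this step has a barrier of 10.0 kcal/mol above the separated molecules, in electronic energy at B3LYP-D3(BJ)/def2-SVP in the gas phase. The first single point yields a barrier of 12.5 kcal/mol above the separated molecules, in electronic energy at B3LYP-D3(BJ)/def2-TZVP//B3LYP-D3(BJ)/def2-SVP in the gas phase. The second brings in another name and yields a barrier of 9.3 kcal/mol above the separated molecules, in electronic energy at PBE0-D3(BJ)/def2-SVP//B3LYP-D3(BJ)/def2-SVP in the gas phase. The third yields a barrier of 11.2 kcal/mol above the separated molecules, in electronic energy at PBE0-D3(BJ)/def2-TZVP//B3LYP-D3(BJ)/def2-SVP in the gas phase. The fourth has a barrier of 13.0 kcal/mol above the separated molecules, in electronic energy at ωB97X-D/def2-SVP//B3LYP-D3(BJ)/def2-SVP in the gas phase. The fifth has a barrier of 11.7 kcal/mol above the separated molecules, in electronic energy at M06-2X/6-31G(d)//B3LYP-D3(BJ)/def2-SVP in the gas phase.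

What of the other end of the path, where the ring is closed? The product comes with a reaction energy that comes to -58.8 kcal/mol between the separate, relaxed molecules of the two sides, in electronic energy at B3LYP-D3(BJ)/def2-SVP in the gas phase. The first single point on the relaxed minima yields a reaction energy that comes to -53.5 kcal/mol between the separate, relaxed molecules of the two sides, in electronic energy at B3LYP-D3(BJ)/def2-TZVP//B3LYP-D3(BJ)/def2-SVP in the gas phase. The second yields a reaction energy that comes to -67.6 kcal/mol between the separate, relaxed molecules of the two sides, in electronic energy at PBE0-D3(BJ)/def2-SVP//B3LYP-D3(BJ)/def2-SVP in the gas phase. The third has a reaction energy that comes to -63.9 kcal/mol between the separate, relaxed molecules of the two sides, in electronic energy at PBE0-D3(BJ)/def2-TZVP//B3LYP-D3(BJ)/def2-SVP in the gas phase. The fourth has a reaction energy that comes to -64.9 kcal/mol between the separate, relaxed molecules of the two sides, in electronic energy at ωB97X-D/def2-SVP//B3LYP-D3(BJ)/def2-SVP in the gas phase. The fifth has a reaction energy that comes to -64.3 kcal/mol between the separate, relaxed molecules of the two sides, in electronic energy at M06-2X/6-31G(d)//B3LYP-D3(BJ)/def2-SVP in the gas phase.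

How far, then, does each barrier stand from the one at the geometry's own level? For the first single point, from B3LYP-D3(BJ)/def2-SVP to B3LYP-D3(BJ)/def2-TZVP//B3LYP-D3(BJ)/def2-SVP the barrier, counted from the separated molecules, rises by 2.5 kcal/mol; both barriers are in electronic energy in the gas phase. For the second, from B3LYP-D3(BJ)/def2-SVP to PBE0-D3(BJ)/def2-SVP//B3LYP-D3(BJ)/def2-SVP the barrier, counted from the separated molecules, moves by 0.7 kcal/mol: the two values count as about the same; both barriers are in electronic energy in the gas phase. For the third, from B3LYP-D3(BJ)/def2-SVP to PBE0-D3(BJ)/def2-TZVP//B3LYP-D3(BJ)/def2-SVP the barrier, counted from the separated molecules, rises by 1.2 kcal/mol; both barriers are in electronic energy in the gas phase. For the fourth, from B3LYP-D3(BJ)/def2-SVP to ωB97X-D/def2-SVP//B3LYP-D3(BJ)/def2-SVP the barrier, counted from the separated molecules, rises by 3.0 kcal/mol; both barriers are in electronic energy in the gas phase. And for the fifth, from B3LYP-D3(BJ)/def2-SVP to M06-2X/6-31G(d)//B3LYP-D3(BJ)/def2-SVP the barrier, counted from the separated molecules, rises by 1.7 kcal/mol; both barriers are in electronic energy in the gas phase.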